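`c12CN([C@H]3CO[C@@H]([C@@H](N)C3)c3cc(F)ccc3F)Cc2[nH][n:7][c:6]1[NH:4][C:3](=[O:1])[CH2:2]C`

The part that moves is C3-N4, the link between a carbonyl carbon and an amide nitrogen. I draw the whole molecule first: `c12CN([C@H]3CO[C@@H]([C@@H](N)C3)c3cc(F)ccc3F)Cc2[nH][n:7][c:6]1[NH:4][C:3](=[O:1])[CH2:2]C`. What happens here is a turn around the carbon-nitrogen bond in an N-aryl amide. I go round C3 first. It carries O1 as the carbonyl oxygen, and C2, the methylene of an ethyl group. Then I go round N4. It carries H4 and C6. C6 is an aromatic carbon of a pyrazole ring, bonded to the ring nitrogen N7. That pyrazole is fused to another ring with its own nitrogen, and that nitrogen bears an oxane ring. The oxane holds an amino group and a difluorophenyl group. I treat all of that as cargo hanging behind C6. The neural network potential OrbMol v2 gave both energies and geometries. The drawing gives me the bonds and leaves the shape open. Which group stands beside O1 at each end of the turn? How do the groups on N4 pass O1 on the way? Does N4 stay flat or fold? Does C3-N4 stretch? Does C3-O1 respond? Which neighbouring bonds turn along with it? What does the climb cost, and where does the step end?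

I take the ends first. In the form it leaves C6 stands on the side of O1, and in the form it reaches H4 does. I track the turn with torsions. In the form it leaves the torsion angle O1-C3-N4-H4 is about 175°, at the transition state 63°, in the form it reaches about 10°. The dihedral angle O1-C3-N4-C6 goes from about 0° in the form it leaves to -61° in the transition state and to about 175° in the form it reaches. At the transition state both groups on N4 lean toward O1, one on each face of the carbonyl plane. Now I read the bonds. C3-N4 is 1.37 Å in the form it leaves, 1.45 Å at the transition state and 1.37 Å in the form it reaches. C3-O1 comes to 1.20 Å at the saddle point, against 1.21 Å in the form it leaves and 1.22 Å in the form it reaches. Then I check the nitrogen itself. The angle sum at N4 moves from 360° through about 335° in the transition structure to 359°. The neighbours come last. A turn about C2-C3 comes with the motion. A turn about N4-C6 comes with the motion. At the saddle point the tilt about N4-C6, counted from flat, comes to about 35°; it is about 5° in the form it leaves and about 50° in the form it reaches.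

I turn to the energies. Barriers count from the starting form, in gas-phase electronic energy, unless noted. The path passes through a saddle point 17.7 kcal/mol above the start in electronic energy, and I set beside it 17.6 kcal/mol as the free energy of activation at 298 K (low modes after Grimme). The path began from a single starting conformer. The step ends 5.5 kcal/mol above its start in electronic energy. In free energy at 298 K, the end minus the start is 6.3 kcal/mol. I also write down a return barrier of 12.2 kcal/mol in electronic energy. Just one of the two paths over the top was followed. I close my notes with the origin of these numbers. The potential mimics ωB97M-V/def2-TZVPD.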